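The bonds to be made in `C/[N:2]=[N+:3](\C)[N-:1]C.C1[CH:9]=[CH:4]1>>C[N:2]1[N:3](C)[N:1](C)[C@H:4]2C[C@@H:9]12` are N2-C9 and N1-C4. As drawn, from left to right, this step is a 1,3-dipolar cycloaddition of an azimine to an alkene. No bond is broken outright, and no atom leaves either molecule.

The azimine `C/[N:2]=[N+:3](\C)[N-:1]C` is an open chain of three nitrogen atoms, N2, N3 and N1, and each of the three carries one methyl group. As drawn, N2 is neutral and joined to N3 by a double bond, N3 bears the formal positive charge, and N1, joined to N3 by a single bond, bears the formal negative charge. N2 and N1 are the two ends of the chain. The alkene `[CH:4]1=[CH:9]C1` is cyclopropene, a three-membered carbon ring in which C4 and C9 are joined by the double bond and the third ring atom is an unlabelled methylene carbon. C4 and C9 each carry one hydrogen and no other substituent. C9 is the partner of N2, and C4 is the partner of N1. The double bond C9-C4 drops to a single bond, and N2-N3 drops to a single bond. N3-N1 is drawn as a single bond on both sides.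

The product `C[N:2]1[C@@H:9]2C[C@@H:4]2[N:1](C)[N:3]1C` carries no formal charge. New in it is a five-membered ring of three nitrogens and two carbons, fused along C4-C9 to the three-membered ring of the alkene. C4 now bears N1, C9 now bears N2, and both carbons are drawn as defined stereocentres.

On geometries from B3LYP-D3(BJ)/def2-SVP throughout: electronic energies in the gas phase, with barriers from the separated molecules. The barrier of this step: 8.4 kcal/mol at B3LYP-D3(BJ)/def2-SVP; 12.7 kcal/mol at ωB97M-V/def2-TZVP; the move, +4.3 kcal/mol. For that change the class's median is +7.6 kcal/mol over 154 steps computed alike; eight of ten lie between +5.4 kcal/mol and +9.5 kcal/mol; this step lies under the lower end of that span. In eight of ten or more of these steps the class's median, added to the barrier at B3LYP-D3(BJ)/def2-SVP, gave the barrier at ωB97M-V/def2-TZVP to within 2.2 kcal/mol: on a next step of the class computed alike allow for that much. This step's own sum, 16.0 kcal/mol, misses its barrier at ωB97M-V/def2-TZVP by 3.3 kcal/mol: more than the allowance.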